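Let us draw the two furans side by side, `CS[c:5]1[cH:3][cH:2][cH:9]o1` and `CO[c:5]1[cH:3][cH:2][cH:9]o1`, each paired with `C/[CH:1]=[CH:6]/C#N`. C5 carries the ring oxygen and the group we vary: methylthio in one member, methoxy in the other. The partner atom of C5 is C6, which bears the cyano group. C9 is the other carbon joined to the ring oxygen, and its partner atom is C1, which bears a methyl group. Two bonds form, C5-C6 and C9-C1. As drawn, C3-C2 rises to a double bond, while C5-C3, C2-C9 and C6-C1 each drop to a single bond. So the one change sits directly on an atom that gains a bond.

The forecaster reasoned that methoxy would push electron density into the ring more effectively than methylthio. It argued that two oxygens on C5 would support partial positive character there better than oxygen and sulfur. The forecaster thought that sulfur would press on C6 and its cyano group in the forming frame. A partial offset was expected, since the methylthio ring should give up less on leaving planarity. The forecaster concluded that the methoxy furan would have the lower barrier and guessed a size for the gap between the two.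

What follows is electronic energy at ωB97M-V/def2-TZVP on geometries from B3LYP-D3(BJ)/def2-SVP in the gas phase wherever nothing else is named, with each barrier counted from the separated molecules. The blind forecast that the methoxy member would have the lower barrier holds: the barrier in electronic energy above the separated molecules at ωB97M-V/def2-TZVP//B3LYP-D3(BJ)/def2-SVP in the gas phase for the methoxy member, 17.6 kcal/mol, is lower than that for the methylthio member, 20.9 kcal/mol. Next, the size of the gap: the blind forecast of 1.5 kcal/mol for the gap by which the methoxy member would lie below the other, both barriers taken in electronic energy above the separated molecules at ωB97M-V/def2-TZVP//B3LYP-D3(BJ)/def2-SVP in the gas phase, came out 1.8 kcal/mol too small, which counts as a hit. In the calculation, the barrier in electronic energy above the separated molecules at ωB97M-V/def2-TZVP//B3LYP-D3(BJ)/def2-SVP in the gas phase of the methylthio member lies 3.3 kcal/mol above that of the methoxy member.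

Now we look at each transition state, where the reacting atoms form a ring of six atoms, exo in both members. Bond orders are Wiberg bond orders in the IAO basis, at B3LYP-D3(BJ)/def2-SVP. The varied group stands on C5. How far has C5-C6 come in each member, and how far has C9-C1 come? We take the methylthio member, then the methoxy member. C9-C1 at the transition state of the methylthio member, 1.84 Å, is shorter than C5-C6, 2.60 Å, and at the transition state of the methylthio member, C5-C6 is less advanced than C9-C1. C9-C1 at the transition state of the methoxy member, 1.86 Å, is shorter than C5-C6, 2.61 Å, and C9-C1 is further along than C5-C6 at the transition state of the methoxy member. Laid next to each other, the two members are about the same in the C5-C6 distance, the C9-C1 distance, the mean share of their change in bond order that the two forming bonds have made and the synchronicity, all at the transition state. As for the position along the path, the transition state is central in both members.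

Where does the step end? For the two products, the reaction energy in electronic energy between the separate, relaxed molecules of the two sides at ωB97M-V/def2-TZVP//B3LYP-D3(BJ)/def2-SVP in the gas phase for the methylthio member, -11.4 kcal/mol, is higher than that for the methoxy member, -14.7 kcal/mol. A final pair of barriers goes on the board: the barrier in electronic energy above the separated molecules at B3LYP-D3(BJ)/def2-SVP in the gas phase for the methylthio member, 14.7 kcal/mol, is higher than that for the methoxy member, 12.5 kcal/mol.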